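Look at the two reactants on the board, `C[C:2]1=[CH:6][C@H:9](c2ccc(C(F)(F)F)cc2)[O:5]1` and `C[C:2]1=[CH:6][C@@H:9](c2ccncc2)[O:5]1`. What do you see? Each is a four-membered ring of C2, C6, C9 and O5. C2 carries a methyl group and a double bond to C6, C6 carries a hydrogen, and O5 closes the ring between C2 and C9. C9 carries a hydrogen and an aryl group, and that aryl group is the one thing that differs: 4-(trifluoromethyl)phenyl on one molecule, 4-pyridyl on the other. In the 4-pyridyl group the ring nitrogen stands opposite the carbon joined to C9, and in the other group the trifluoromethyl group stands on the ring at that same opposite position.

Now look at the products, `C[C:2](=[O:5])/[CH:6]=[CH:9]/c1ccc(C(F)(F)F)cc1` and `C[C:2](=[O:5])/[CH:6]=[CH:9]/c1ccncc1`. Which bonds have to change? O5-C9 breaks. O5-C2 rises to a double bond, C6-C9 rises to a double bond, and C2-C6 drops to a single bond. Where does the varied group sit in all this? Directly on C9, an atom that loses a bond.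

What would you expect from the structures alone? The forecaster reasoned that C9 would take on a partial positive charge as O5 left with its electron pair. It reasoned that the nitrogen inside the 4-pyridyl ring would act straight on C9 and destabilise it slightly more than the trifluoromethyl group outside its ring would. The forecaster expected a marginally higher barrier for the 4-pyridyl member. It judged the polarization in this step to be weak, and it expected the two barriers to come out about the same.

What follows is electronic energy at ωB97M-V/def2-TZVP on geometries from B3LYP-D3(BJ)/def2-SVP in the gas phase wherever nothing else is named, with each barrier counted from the reactant at its lowest located minimum. The blind forecast that the two barriers would come out about the same does not hold: the barrier in electronic energy above the reactant at its lowest located minimum at ωB97M-V/def2-TZVP//B3LYP-D3(BJ)/def2-SVP in the gas phase for the 4-(trifluoromethyl)phenyl member, 22.7 kcal/mol, is lower than that for the 4-pyridyl member, 23.8 kcal/mol. As for the size of the gap, the blind forecast of 0.7 kcal/mol for the gap between the two barriers in electronic energy above the reactant at its lowest located minimum at ωB97M-V/def2-TZVP//B3LYP-D3(BJ)/def2-SVP in the gas phase came out 0.4 kcal/mol too small. Going from the 4-pyridyl ring to the 4-(trifluoromethyl)phenyl ring on C9, the barrier in electronic energy above the reactant at its lowest located minimum at ωB97M-V/def2-TZVP//B3LYP-D3(BJ)/def2-SVP in the gas phase of the 4-(trifluoromethyl)phenyl member lies 1.1 kcal/mol below that of the 4-pyridyl member.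

Now to each transition state. Bond orders are Wiberg bond orders in the IAO basis and charges are IAO charges, at B3LYP-D3(BJ)/def2-SVP. At the two ends of O5-C9, the breaking bond beside the varied group, the two members are about the same in the charge on O5 and the charge on C9, all at the transition state. How far has each opening come at its saddle point? The transition state is central in both members. And where does the step end? The reaction energy in electronic energy between the separate, relaxed molecules of the two sides at ωB97M-V/def2-TZVP//B3LYP-D3(BJ)/def2-SVP in the gas phase for the 4-pyridyl member, -25.9 kcal/mol, and that for the 4-(trifluoromethyl)phenyl member, -26.1 kcal/mol, are about the same. Finally, put one more pair next to those barriers: the barrier in electronic energy above the reactant at its lowest located minimum at B3LYP-D3(BJ)/def2-SVP in the gas phase for the 4-(trifluoromethyl)phenyl member, 18.7 kcal/mol, is lower than that for the 4-pyridyl member, 19.9 kcal/mol.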